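Bonds to track in `C[C:7](O)=[O:8].CC[CH:2]([OH:1])[CH3:9]>>CC[CH:2]=[O:1].C[C:7](O)([OH:8])[CH3:9]`: C7-C9 and O8-H1 to make, C9-C2 and H1-O1 to break, with C2-O1 and C7-O8 changing order. A carbon-carbon bond forms, a hydrogen-oxygen bond forms, a carbon-carbon bond breaks, a hydrogen-oxygen bond breaks, a carbon-oxygen single bond becomes a double bond and a carbon-oxygen double bond becomes a single bond: this pattern the step shares with the other members of its class, steps that start from two molecules, all from a public data set, all recomputed at one level. The class takes in which changing bonds share an atom and leaves out all else in a structure; in size the members go up to 10 non-hydrogen atoms.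

Who is who, for later me. One molecule is acetic acid, `C[C:7](O)=[O:8]`: C7 is its carboxyl carbon, bearing a methyl group, a hydroxyl group and doubly bonded O8. The other is sec-butyl alcohol, `CC[CH:2]([OH:1])[CH3:9]`: C2 bears an ethyl group, a hydrogen, the methyl carbon C9 and O1, and O1 carries H1. Neither molecule carries a formal charge. The alcohol gives up two bonds: C9-C2 breaks, taking the methyl group off C2, and H1-O1 breaks, taking the hydroxyl hydrogen off O1. The acid receives both: C7-C9 forms, placing that methyl group on the carboxyl carbon, and O8-H1 forms, placing that hydrogen on the former carbonyl oxygen. C2-O1 rises to a double bond. C7-O8 drops to a single bond. At the saddle point, the reacting atoms C7, O8, H1, O1, C2 and C9 form a ring of six atoms. New in the products: propanal, `CC[CH:2]=[O:1]`, has its carbonyl at C2, and acetone hydrate, `C[C:7]([CH3:9])(O)[OH:8]`, has C7 as a saturated carbon with two methyl groups and two hydroxyl groups.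

Measured from the separated molecules, the two barriers share one level, B3LYP-D3(BJ)/def2-SVP, which also gave geometries and harmonic frequencies; each gas counts as ideal, 1 atm, 298.15 K; in this class two molecules meet at the saddle point. From electronic to Gibbs free energy a barrier adds three changes: zero-point energy, thermal enthalpy, and entropy times minus the temperature. In electronic energy the barrier is 69.2 kcal/mol, in free energy 79.0 kcal/mol: this step's correction comes to +9.8 kcal/mol. At the saddle point the two partners travel and tumble as one body; the free motion that is lost shows in the entropy term, +12.8 kcal/mol by itself. Among 109 steps of this class the correction runs from +9.4 kcal/mol to +12.7 kcal/mol in four cases of five, with +10.8 kcal/mol as its median; the step told here lies inside that range. With 10.8 kcal/mol added, the electronic barrier met the barrier in free energy within 1.9 kcal/mol in at least four of five counted steps; the same serves for a further step of the class. Here: 80.0 kcal/mol by the sum, 79.0 kcal/mol by the calculation: 1.0 kcal/mol apart, inside the margin.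

How often such an estimate holds was counted on some computed cases of the class; for further cases it may hold less often.

With the geometries unchanged, a better level, ωB97M-V/def2-TZVP, gives this step an electronic barrier of 79.0 kcal/mol.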